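A: Start from the drawing, `c1cc([C:4]([CH2:5][O:3][CH:2]=[CH2:6])=[CH2:7])ccn1`. O3 links a vinyl group, C2 and C6, to the methylene C5. C5 hangs on C4, and C4 carries both the terminal methylene C7 and the pyridyl ring, attached through the ring carbon opposite the nitrogen.

B: And the product?

A: `c1cc([C:4](=[CH2:5])[CH2:7][CH2:6][CH:2]=[O:3])ccn1`. C6-C7 forms and O3-C5 breaks. C2-O3 rises to a double bond, which leaves an aldehyde, and C5-C4 rises to a double bond as well. C6-C2 drops to a single bond, and C4-C7 drops to a single bond.

B: The pyridyl ring stays on C4 on both sides, then, next to an alkene carbon each time. What shape do the reacting atoms take at the saddle point?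

A: There they form a ring of six atoms, in a boat shape. That saddle point and the minima on both sides were optimised at B3LYP-D3(BJ)/def2-SVP in the gas phase. Every other level is a single point on those geometries.

B: Then my questions are plain. How high is the barrier at the level of the geometries? What do the other levels give for the same step? By how much does each differ from the first?

A: A convention before any energy: what follows is electronic energy at B3LYP-D3(BJ)/def2-SVP in the gas phase wherever nothing else is named, with each barrier counted from the reactant at its lowest located minimum.

B: Good. The barriers, please, in the order of the levels' names.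

A: For this rearrangement, on the geometries optimised at B3LYP-D3(BJ)/def2-SVP, the saddle point's and those of the minima on both sides, the barrier in electronic energy above the reactant at its lowest located minimum in the gas phase comes to 29.3 kcal/mol at B3LYP-D3(BJ)/def2-SVP, 27.9 kcal/mol at B3LYP-D3(BJ)/def2-TZVP and 34.6 kcal/mol at ωB97M-V/def2-TZVP.

B: And the reaction energies at the same three levels?

A: At the level of the geometries the step has a reaction energy of -17.8 kcal/mol in electronic energy between the separate, relaxed molecules of the two sides at B3LYP-D3(BJ)/def2-SVP in the gas phase. With the second level on the same structures it has a reaction energy of -18.0 kcal/mol in electronic energy between the separate, relaxed molecules of the two sides at B3LYP-D3(BJ)/def2-TZVP//B3LYP-D3(BJ)/def2-SVP in the gas phase. The third level yields a reaction energy of -18.6 kcal/mol in electronic energy between the separate, relaxed molecules of the two sides at ωB97M-V/def2-TZVP//B3LYP-D3(BJ)/def2-SVP in the gas phase.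

B: Now the shifts of the barrier against the geometries' own level, in the same order.

A: Set against B3LYP-D3(BJ)/def2-SVP, B3LYP-D3(BJ)/def2-TZVP//B3LYP-D3(BJ)/def2-SVP lowers the barrier, counted from the reactant at its lowest located minimum, by 1.5 kcal/mol, both in electronic energy in the gas phase.

B: And for the remaining level?

A: Set against B3LYP-D3(BJ)/def2-SVP, ωB97M-V/def2-TZVP//B3LYP-D3(BJ)/def2-SVP raises the barrier, counted from the reactant at its lowest located minimum, by 5.3 kcal/mol, both in electronic energy in the gas phase.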